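Question: which bonds have to be made and broken in `c1ccc([N+:5](=[CH2:6])[O-:4])cc1.N#CC[C:1]#[CH:8]>>N#CC[C:1]1=[CH:8][CH2:6][N:5](c2ccccc2)[O:4]1`, and what stands at the atoms that carry them?

As drawn, from left to right, this step is a 1,3-dipolar cycloaddition of a nitrone to an alkyne.

C6-C8 and O4-C1 are the two new bonds on the product side. C6-C8 joins the methylene carbon of the nitrone to the terminal carbon of the alkyne, and O4-C1 joins the nitrone oxygen to the internal carbon of the alkyne. The drawing shows no atom parting from its partner; what is gone is one bond from each multiple link. C6-N5 drops to a single bond, and C8-C1, triple in the alkyne, stands double in the product. On the left, the nitrone has a positive formal charge on N5 and a negative one on O4, and a phenyl group sits on N5. C6 carries two hydrogens. In the alkyne, C8 carries one hydrogen, and C1 bears a cyanomethyl group, a methylene carbon with the cyano group on it. On the right stands one neutral molecule, a five-membered ring closed through O4, N5, C6, C8 and C1, with no formal charge on N5 or O4. Its oxygen is bonded to the ring carbon that bears the cyanomethyl group.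

By reaction energy is meant the difference between the separate, relaxed molecules of the two sides; all energies are electronic energies in the gas phase; one set of geometries, optimised at B3LYP-D3(BJ)/def2-SVP, serves both levels. From B3LYP/def2-SVP to B3LYP-D3(BJ)/def2-SVP this step's reaction energy goes from -52.8 kcal/mol to -58.1 kcal/mol, a shift of -5.3 kcal/mol. In this class, with 416 steps counted, the same change of level shifts the reaction energy by -6.9 kcal/mol in the median, by -8.7 kcal/mol to -5.4 kcal/mol in eight of ten; this step is among those counted and lies over that span. For a further step of this class, the reaction energy at B3LYP-D3(BJ)/def2-SVP is estimated as the one at B3LYP/def2-SVP less 6.9 kcal/mol, allowing 1.8 kcal/mol, that span's farthest reach from its median; what the margin covers is the shift's spread among the counted steps, not the error of either level. This step by the rule: -52.8 kcal/mol less 6.9 kcal/mol comes to -59.7 kcal/mol, where B3LYP-D3(BJ)/def2-SVP gives -58.1 kcal/mol, a gap of 1.6 kcal/mol, inside the margin; a step beyond the span's end nearer the median can still lie inside the margin, which is the span's longer side.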